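Faced with `C1C[CH:9]([C:3](=[O:1])[N-:8][Cl:2])C1>>C1C[CH:9]([N:8]=[C:3]=[O:1])C1.[Cl-:2]`, what does the forecaster think of first? The forecaster thought of an anionic nitrogen bearing a chlorine leaving group, with the ring carbon moving across to it as that chlorine departs.

The step drawn here, read from left to right, is a Hofmann rearrangement of an N-haloamide anion to an isocyanate and a halide ion.

What can be read off the drawing? The reactant carries a four-membered carbon ring. The ring atom C9 is joined to the carbonyl carbon C3, which holds O1. N8 stands between C3 and Cl2 and bears the formal negative charge. As drawn, C9-N8 forms, and C9-C3 and N8-Cl2 break.

How high should the barrier be? The forecaster reasoned that the negative charge would drive the chloride out and that the shift would come easily for that reason. The forecaster expected the polar continuum to stabilise the departing chloride strongly. It reasoned that the separation of charge would be lightly penalised. The forecaster inferred its barrier from these two thoughts.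

And what should the transition state look like? The forecaster pictured C9 roughly midway between C3 and N8. It expected C9-N8 to be still long at that point. It expected N8-Cl2 to be stretched and still unbroken. The forecaster judged that bond formation and bond cleavage would have come equally far. It concluded that the transition state would be central.

Testing all this takes an energy, some distances and a measure of progress. The energy needs its convention fixed beforehand. What follows is electronic energy at ωB97M-V/def2-TZVP on geometries from B3LYP-D3(BJ)/ma-def2-SVP (with p functions on hydrogen) in a conductor-like polarizable continuum model of water wherever nothing else is named, with each barrier counted from the reactant at its lowest located minimum; the geometries were optimised in that medium too.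

What does the step yield as a whole? The balance comes to a reaction energy of -37.0 kcal/mol in electronic energy between the separate, relaxed molecules of the two sides at ωB97M-V/def2-TZVP//B3LYP-D3(BJ)/ma-def2-SVP (with p functions on hydrogen) in a conductor-like polarizable continuum model of water. How high is the climb on the way? The calculation gives a 20.0 kcal/mol barrier in electronic energy above the reactant at its lowest located minimum at ωB97M-V/def2-TZVP//B3LYP-D3(BJ)/ma-def2-SVP (with p functions on hydrogen) in a conductor-like polarizable continuum model of water. The blind forecast of 22.0 kcal/mol for the barrier in electronic energy above the reactant at its lowest located minimum at ωB97M-V/def2-TZVP//B3LYP-D3(BJ)/ma-def2-SVP (with p functions on hydrogen) in a conductor-like polarizable continuum model of water came out 2.0 kcal/mol too high, which counts as a hit.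

Which distances mark the saddle point? Take the bond drawn as new: the calculation places C9-N8 at 1.43 Å at the product end of the path, and the optimised saddle point has C9-N8 at 2.09 Å at the transition state. The forecast of 2.05 Å for C9-N8 came out 0.04 Å too short, which counts as a hit.

The bond to chlorine comes next, and the path holds N8-Cl2 at 1.83 Å at the reactant end of the path, then N8-Cl2 at 2.48 Å at the transition state. The forecast of 2.35 Å for N8-Cl2 came out 0.13 Å too short, which counts as a hit.

What of the bond to the old carbonyl carbon? Computed, it shows C9-C3 at 1.53 Å at the reactant end of the path, then C9-C3 at 1.70 Å at the transition state. There C9 is still nearer to C3 than to N8, short of the roughly midway position that the forecaster pictured.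

Distances give one measure, and the look of the transition state needs a second. By bond order is meant the Wiberg bond order in the IAO basis, by charge the IAO charge, at B3LYP-D3(BJ)/ma-def2-SVP (with p functions on hydrogen).

Where does the negative charge sit? The nitrogen shows a charge of -0.54 e on N8 at the reactant end of the path, then a charge of -0.33 e on N8 at the transition state. The chlorine shows a charge of -0.16 e on Cl2 at the reactant end of the path, then a charge of -0.75 e on Cl2 at the transition state.

What do the three drawn bonds show at the saddle point? Their values are a bond order of 0.25 for C9-N8, a bond order of 0.61 for C9-C3 and a bond order of 0.29 for N8-Cl2. Around C3 the same structure has a bond order of 1.73 for C3-N8 and a bond order of 1.57 for O1-C3.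

How far has each drawn bond come? C9-N8 has covered 24% of the way to its product bond order. C9-C3 has covered 36% of the way to its product bond order. N8-Cl2 has covered 68% of the way to its product bond order. By this measure cleavage is ahead of formation, so the guess that the two would have come equally far does not hold. The three forming and breaking bonds have made 43% of their change in bond order on average. The blind forecast that the transition state would be central holds: this is a central transition state.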